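Let us put the reaction on the board: `NC[CH:4](N)[N:9]=O.C[NH:3]O>>C[N:3](O)[N:9]=O.NC[CH2:4]N`. The forecaster reasoned that this would be a four-center exchange, with the nitroso group moving from C4 to N3 and H3 moving the opposite way. We can read the bookkeeping straight off the drawing. C4-H3 and N3-N9 form, while H3-N3 and C4-N9 break. N3 carries a methyl group and a hydroxyl group, and C4 carries an amino group, an aminomethyl group and N9.

The forecaster expected C4-N9 to be a weak bond that is easy to stretch. N3 should be a good partner for the nitroso nitrogen, and the step should run downhill. The forecaster thought a ring of four atoms with a hydrogen crossing between nitrogen and carbon would be geometrically awkward and poor in orbitals. The weak bond at C4 and the downhill energy should temper the barrier. The forecaster reasoned its way from these opposing factors to a definite number for the barrier. The forecaster reasoned that a downhill step would pull the transition state toward the reactants, while it argued that breaking a bond between heavy atoms would push the geometry toward symmetry. It concluded that the transition state would be central. It also guessed a length for each of the two breaking bonds.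

Now we leave the forecast and turn to the calculation, starting with the frontier orbitals. Partner A is `C[NH:3]O`, which bears N3 and H3, and partner B is `NC[CH:4](N)[N:9]=O`, which bears C4 and N9. Of the two ways to pair their orbitals, the gap from the HOMO of partner A to the LUMO of partner B at B3LYP-D3(BJ)/def2-SVP, 4.0 eV, is smaller than the gap from the HOMO of partner B to the LUMO of partner A at B3LYP-D3(BJ)/def2-SVP, 7.7 eV.

Next we go to the geometry. We start with the bond that H3 leaves: H3-N3 at 1.02 Å at the reactant end of the path, then H3-N3 at 1.22 Å at the transition state. The forecast of 1.30 Å for H3-N3 was 0.08 Å too long, which counts as a hit. The other breaking bond has C4-N9 at 1.50 Å at the reactant end of the path, then C4-N9 at 2.37 Å at the transition state. The forecast of 2.05 Å for C4-N9 was 0.32 Å too short. The two forming bonds stand at C4-H3 at 1.48 Å and N3-N9 at 1.91 Å. The finished bonds have C4-H3 at 1.10 Å at the product end of the path and N3-N9 at 1.31 Å.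

How far has each bond come at the saddle point? For this question we need a convention: the bond orders are of Wiberg's kind, in the IAO basis and the charges are IAO charges, at B3LYP-D3(BJ)/def2-SVP. C4-H3 has made 36% of its change in bond order at the transition state, and N3-N9 has made 39% of its change in bond order. H3-N3 has made 45% of its change in bond order, and C4-N9 has made 71% of its change in bond order. The four forming and breaking bonds have made 48% of their change in bond order on average. The blind forecast that the transition state would be central holds: the transition state is central.

Charge moves between the partners as well. On the board we write that partner A has given up 0.26 e of charge at the transition state, and that partner B has taken up 0.26 e of charge at the transition state. At N3 we compare a charge of -0.20 e on N3 at the reactant end of the path with a charge of -0.03 e on N3 at the transition state. At C4 we compare a charge of 0.08 e on C4 at the reactant end of the path with a charge of -0.22 e on C4 at the transition state.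

That leaves the energy. What follows is electronic energy at ωB97M-V/def2-TZVP on geometries from B3LYP-D3(BJ)/def2-SVP in the gas phase wherever nothing else is named, with each barrier counted from the complex of the two partners. The balance of the whole step comes out as a -10.3 kcal/mol reaction energy in electronic energy between the minima at the two ends of the path at ωB97M-V/def2-TZVP//B3LYP-D3(BJ)/def2-SVP in the gas phase.

We can also take the saddle point apart into its two distorted partners: the 39.7 kcal/mol of electronic energy to distort partner A, the 49.7 kcal/mol of electronic energy to distort partner B and the electronic interaction energy of -45.1 kcal/mol between them add up to the barrier of 44.3 kcal/mol in electronic energy above the separated molecules at B3LYP-D3(BJ)/def2-SVP in the gas phase.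

Last on the board, the climb comes out as a 68.2 kcal/mol barrier in electronic energy above the complex of the two partners at ωB97M-V/def2-TZVP//B3LYP-D3(BJ)/def2-SVP in the gas phase. The blind forecast of 39.0 kcal/mol for the barrier in electronic energy above the complex of the two partners at ωB97M-V/def2-TZVP//B3LYP-D3(BJ)/def2-SVP in the gas phase was 29.2 kcal/mol too low.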